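`C[C:2]1=[C:3](F)[N:8](C)[C:5](=[O:1])[C:6]1=O`

Which bonds have to be made and broken here: N8-C5, C5-C6, or others? You read that off the reaction as drawn: `C[C:2]1=[C:3](F)[N:8](C)[C:5](=[O:1])[C:6]1=O>>C[C:2](/[C:3](F)=[N:8]/C)=[C:6]=O.[C-:5]#[O+:1]`. As drawn, from left to right, this step is a loss of carbon monoxide from a pyrrole-2,3-dione to an imidoylketene.

What do you have on the left? One molecule, a five-membered ring with two neighbouring carbonyl groups. And on the right? Two molecules: an open chain, the imidoylketene, and carbon monoxide, made of C5 and O1 alone.

Now the bonds. In the ring, C5 stands between N8 and C6, and it is bonded to neither of them on the right: N8-C5 breaks, and C5-C6 breaks. Is a bond made between two atoms that were apart on the left? None is: every bonded pair on the right was already bonded in the ring. What you find instead are changed bond orders between atoms already joined. N8-C3 rises to a double bond, in the imidoyl part of the chain. C6-C2 rises to a double bond, in the ketene part. C2-C3 drops to a single bond, and C5-O1 rises to a triple bond.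

What sits at the reacting atoms? N8 carries a methyl group, C2 carries another methyl group, C3 carries a fluorine atom, and C6 bears an oxygen atom.

The two reaction energies told here are taken between the separate, relaxed molecules of the two sides, as the product side's energy less the reactant side's; throughout this class one molecule becomes two; the level is B3LYP-D3(BJ)/def2-SVP in the gas phase, for geometries and harmonic frequencies too. The electronic reaction energy of this step, 32.4 kcal/mol, becomes 28.1 kcal/mol with zero-point energy: the correction amounts to -4.3 kcal/mol. Every vibration keeps some energy even at absolute zero, its zero-point energy; where one molecule splits, some of its vibrations turn into translation and rotation of the two parts, which takes from the product side's zero-point energy. Whatever the class, over 8,144 computed steps in which one molecule becomes two, the largest with 24 non-hydrogen atoms, the corrections have their median at -3.8 kcal/mol; -5.0 kcal/mol to -2.4 kcal/mol holds four in five; for a step whose class is not counted, that gives: electronic reaction energy less 3.8 kcal/mol, margin 1.4 kcal/mol. In this class by itself 226 steps are counted: a median correction of -4.8 kcal/mol, with four in five from -5.1 kcal/mol to -4.6 kcal/mol; this step's own correction lies over that range. With the class known, take 4.8 kcal/mol off a further step's electronic reaction energy to get the one with zero-point energy, with a margin of 0.3 kcal/mol, that range's farthest reach from its median; such a margin covers the correction alone and says nothing of how accurate either reaction energy is. On this step, by the count of molecules alone, 32.4 kcal/mol less 3.8 kcal/mol gives 28.6 kcal/mol, 0.5 kcal/mol from the computed 28.1 kcal/mol: inside the count's margin of 1.4 kcal/mol. By the class's rule the estimate is 32.4 kcal/mol less 4.8 kcal/mol, or 27.6 kcal/mol: a gap of 0.5 kcal/mol to the computed 28.1 kcal/mol, outside that rule's margin of 0.3 kcal/mol; the two estimates are equally close. With the geometries unchanged, a better level, ωB97M-V/def2-TZVP, gives this step an electronic reaction energy of +22.8 kcal/mol.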